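Both reactants carry the same allyl end and differ at one atom. In `CO/[CH:8]=[CH:3]\[O:9][CH2:2]/[CH:1]=[CH:5]/C` and `CC(C)/[CH:8]=[CH:3]\[O:9][CH2:2]/[CH:1]=[CH:5]/C`, O9 joins C3, one end of the double bond between C3 and C8. O9 also joins the methylene C2, which stands next to the double bond between C1 and C5, and C5 bears a methyl group. The varied group sits directly on C8: a methoxy group in one member, an isopropyl group in the other. In the rearrangement C8-C5 forms and O9-C2 breaks, so C8 is an atom that gains a bond. In each member the atoms C8, C3, O9, C2, C1 and C5 form a ring of six atoms at the transition state, a chair.

The forecaster reasoned that the group on C8 would have to take a pseudoaxial place in that chair. The forecaster thought that a branched isopropyl group would meet the C1 hydrogen and the O9 side of the ring there, and it expected that contact to raise the barrier. A methoxy group should pay a much smaller penalty in that place. The forecaster judged that the electronic effect of the oxygen on C8 would be slightly favourable and would add in the same direction. The forecaster concluded that the methoxy member would have the lower barrier, and it guessed a size for the gap.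

Energies are given in electronic energy at ωB97M-V/def2-TZVP//B3LYP-D3(BJ)/def2-SVP in the gas phase, unless something else is named, and a barrier is counted from the reactant at its lowest located minimum. On the ordering of the two members, the blind forecast that the methoxy member would have the lower barrier holds: the barrier in electronic energy above the reactant at its lowest located minimum at ωB97M-V/def2-TZVP//B3LYP-D3(BJ)/def2-SVP in the gas phase for the methoxy member, 29.5 kcal/mol, is lower than that for the isopropyl member, 33.5 kcal/mol. The blind forecast of 3.0 kcal/mol for the gap by which the methoxy member would lie below the other, both barriers taken in electronic energy above the reactant at its lowest located minimum at ωB97M-V/def2-TZVP//B3LYP-D3(BJ)/def2-SVP in the gas phase, came out 1.0 kcal/mol too small, which counts as a hit. Going from the methoxy member to the isopropyl member, the barrier in electronic energy above the reactant at its lowest located minimum at ωB97M-V/def2-TZVP//B3LYP-D3(BJ)/def2-SVP in the gas phase of the isopropyl member lies 4.0 kcal/mol above that of the methoxy member.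

The two transition states can now be taken bond by bond. By bond order is meant the Wiberg bond order in the IAO basis, at B3LYP-D3(BJ)/def2-SVP. The bond to look at is the one that reaches the substituted atom, C8-C5. C8-C5 has covered 26% of the way to its product bond order at the transition state of the methoxy member, and C8-C5 has covered 31% of the way to its product bond order at the transition state of the isopropyl member. Then comes the carbon-oxygen bond that breaks, O9-C2. O9-C2 is further along than C8-C5 at the transition state of the methoxy member, and O9-C2 is further along than C8-C5 at the transition state of the isopropyl member. The two members are about the same in the mean share of their change in bond order that the two forming and breaking bonds have made and the share of its change in bond order that O9-C2 has made, all at the transition state.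

How evenly do the two bonds change? The synchronicity at the transition state of the methoxy member, 0.59, is smaller than that at the transition state of the isopropyl member, 0.67. As for the position on the path, the transition state is central in both members.

The step ends at `[CH2:2]=[CH:1][C@H:5](C)[C@@H:8]([CH:3]=[O:9])OC` and `[CH2:2]=[CH:1][C@@H:5](C)[C@H:8]([CH:3]=[O:9])C(C)C`, each with an aldehyde group at C3 and a terminal double bond between C1 and C2. For the energy of the whole step, the reaction energy in electronic energy between the separate, relaxed molecules of the two sides at ωB97M-V/def2-TZVP//B3LYP-D3(BJ)/def2-SVP in the gas phase for the methoxy member, -18.7 kcal/mol, is lower than that for the isopropyl member, -15.3 kcal/mol. Read at the level that supplied the geometries, the barrier in electronic energy above the reactant at its lowest located minimum at B3LYP-D3(BJ)/def2-SVP in the gas phase for the isopropyl member, 27.4 kcal/mol, is higher than that for the methoxy member, 22.3 kcal/mol.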